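Notes to self on the carboxamide shift in `N[C:1](=O)[C:6](=[O:4])/[C:5](N)=[CH:9]/O`. Reading the drawing: C1 is the carbon of a primary carboxamide group, and it hangs on the ketone carbon C6, whose oxygen is O4. C6 is joined to C5, which carries an amino group. C5 is double-bonded to C9, and C9 carries a hydroxyl group and one hydrogen. In the product `N[C:1](=O)[C@@H:9](O)[C:5](N)=[C:6]=[O:4]` the carboxamide carbon sits on C9, which is now a saturated carbon with the hydroxyl group still on it, and C5, C6 and O4 make up a ketene unit.

The bookkeeping is short. C1-C9 forms. C6-C1 breaks. C6-C5 rises to a double bond, and C5-C9 drops to a single bond. The atoms C1, C6, C5 and C9 make the four-membered ring of the transition state, with O4 outside it.

What would one expect from the structures alone? The forecaster reasoned that the enol double bond pushes onto the carboxamide carbon, so that making the new bond should come first. It thought that the old bond to the ketone carbon would give way only afterwards, and it expected a single transition state on a path with two staggered stages. The forecaster judged the ketene to be a poor destination next to the conjugated starting material, so the transition state should come late. The forecaster argued that the four-membered arrangement, the cleavage of a carbon-carbon bond and the unfavourable energy balance would all push the barrier up.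

Now the calculation, walked from the reactant end. Conventions before anything else: barriers are counted from the minimum at the reactant end of the path; unless something else is named they are given in electronic energy, in the gas phase, at B3LYP-D3(BJ)/def2-SVP. Also, by bond order is meant the Wiberg bond order in the IAO basis, by charge the IAO charge.

The thing to watch throughout is the pair of distances from C1, one to its old partner C6 and one to its new partner C9. At a point on the way to the top, 25% into the stretch of the path in which the bonds change, the electronic energy at B3LYP-D3(BJ)/def2-SVP in the gas phase stands at 56.6 kcal/mol above the minimum at the reactant end of the path; C1-C9 is 2.23 Å long (bond order 0.09), C6-C1 is 1.74 Å long (0.74).

Where is the top of the path? In the computed profile the transition state lies at 52% of the stretch of the path in which the bonds change. Its height comes out as a 75.1 kcal/mol barrier in electronic energy above the minimum at the reactant end of the path at B3LYP-D3(BJ)/def2-SVP in the gas phase. A single-point check on the same geometry yields a 76.3 kcal/mol barrier in electronic energy above the minimum at the reactant end of the path at ωB97M-V/def2-TZVP//B3LYP-D3(BJ)/def2-SVP in the gas phase. On the height, then: the blind forecast of 42.0 kcal/mol for the barrier in electronic energy above the minimum at the reactant end of the path at B3LYP-D3(BJ)/def2-SVP in the gas phase lies 33.1 kcal/mol under the calculated value. As for the location of the saddle point, the blind forecast that the transition state would be late does not hold: judged by how far the bond changes have come, the transition state is central.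

Next question for my own later use: how do the two bonds at C1 share out the path? For the new bond, C1-C9 reaches half of its change at 55% of the stretch of the path in which the bonds change. For the old one, C6-C1 reaches half of its change at 47% of that stretch. The blind forecast that C1-C9 would change before C6-C1 along the path has the numbers leaning against it: they put C6-C1 ahead, though not by enough on every measure for a firm call. Regarding the number of stages, the forecast that the path would run in two stages does not hold: along the path the bonds change in one stage.

Finally the product end, where the same two distances from C1 are worth a look once again, along with the energy that remains there: 98% into the stretch of the path in which the bonds change, the electronic energy at B3LYP-D3(BJ)/def2-SVP in the gas phase stands at 43.3 kcal/mol above the minimum at the reactant end of the path; C1-C9 is 1.67 Å long (bond order 0.85), C6-C1 is 2.45 Å long (0.02).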